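The forecaster could see two drawn reactants and one drawn product, `C=C(C)[C:6](O)=[O:4].[H][H]>>C=C(C)[CH:6](O)[OH:4]`, together with the list of bonds that change. It could not see any geometry, any energy or any bond order of the saddle point. The drawn structures say this much. In the reactant `C=C(C)[C:6](=[O:4])O`, C6 is the carbon of the carboxylic acid group; it carries a hydroxyl group, a double bond to O4 and the isopropenyl group. The second reactant is the hydrogen molecule, Ha bonded to Hb. In the product `C=C(C)[CH:6](O)[OH:4]`, C6 bears two hydroxyl groups and one hydrogen. Between the two sides, C6-Hb forms, O4-Ha forms and Ha-Hb breaks, while C6-O4 drops to a single bond. The four reacting atoms, C6, O4, Ha and Hb, make up a ring of four atoms at the transition state.

From this the forecaster reasoned toward a barrier. It reasoned that a four-centre addition of hydrogen has poor orbital overlap and should have to stretch a very strong bond with no catalyst to polarise it. The forecaster assumed a reference value for a simple aldehyde and thought that the acid should lie above it. In the forecaster's view the carbonyl group is stabilised in the reactant by lone-pair donation from the hydroxyl group and by conjugation with the isopropenyl group. It reasoned that both would be lost once C6 becomes tetrahedral, so that C6 should be a poorer electrophile and the barrier should go up.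

On the geometry, the forecaster pictured a polarised transition state, with Hb expected to approach C6 like a hydride and Ha expected to approach O4 like a proton. The forecaster reasoned that a deactivated carbonyl group should put the transition state nearer to the product than for an aldehyde. It therefore expected both new bonds to be well developed, the one to carbon and the one to oxygen alike. The forecaster judged the transition state to be late.

Bond orders (Wiberg, IAO basis) and IAO charges are ours, at B3LYP-D3(BJ)/def2-SVP on the geometries of the RGD1 data set. The saddle point and the energies are that set's own: electronic energies at B3LYP-D3/TZVP in the gas phase, each side as the set optimised it, each molecule on its own. The set assigned the saddle point to this reaction with a trained classifier, and it reports no path followed from it at a DFT level.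

The geometry comes first, and in it the new bond to carbon. The optimised saddle point has C6-Hb at 1.64 Å at the transition state. The forecast of 1.40 Å for C6-Hb was 0.24 Å too short. The new bond to oxygen appears there as O4-Ha at 1.26 Å. For this second distance, the forecast of 1.30 Å for O4-Ha was 0.04 Å too long, which counts as a hit. The hydrogen molecule's own bond completes the ring, with Ha-Hb at 1.08 Å.

Lengths of bonds between different elements are awkward to set against each other, and the bond orders put the three bonds on one scale. For the two forming bonds, the bond order of C6-Hb at the transition state, 0.30, and that of O4-Ha, 0.32, are about the same. The breaking bond is found as Ha-Hb with a bond order of 0.30 at the transition state, and the carbonyl bond as C6-O4 with a bond order of 1.17. Each bond order can then be taken as a share of that bond's whole change between reactant and product. On the forming side, C6-Hb stands at 33% of its change in bond order, and O4-Ha stands at 37% of its change in bond order. On the breaking side, Ha-Hb stands at 70% of its change in bond order. Set against the bond to carbon, at the transition state, Ha-Hb is further along than C6-Hb. These shares are numbers of the one picture at the saddle point and say nothing on what happens in time. On average the three forming and breaking bonds stand at 47% of their change in bond order at the transition state. As to where the saddle point stands between the two sides, the blind forecast that the transition state would be late does not hold: this is a central transition state.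

The energies remain. The two sides differ by a reaction energy of -2.0 kcal/mol. Taken in the other direction, the step has a reverse barrier of 79.2 kcal/mol above the product. In the forward direction the calculation gives a 77.2 kcal/mol barrier above the separate reactants. Here the blind forecast of 86.0 kcal/mol for the barrier was 8.8 kcal/mol too high.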